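Student: Looking at `CN(C)C(=O)[C@@:1]1(C(F)(F)F)[CH2:5][C:4](=O)[O:7]1>>CN(C)C(=O)[C:1](C(F)(F)F)=[O:7].O=[C:4]=[CH2:5]`, which bonds have to go, and what becomes of the atoms on each side?

Tutor: Two bonds have to break, C5-C1 and O7-C4. As drawn, from left to right, this step is a [2+2] cycloreversion of a beta-lactone to a ketene and a carbonyl compound. Start on the left, with the one molecule there, `CN(C)C(=O)[C@@:1]1(C(F)(F)F)[CH2:5][C:4](=O)[O:7]1`. Its four-membered ring runs from C1 to C5, on to C4, on to O7 and back to C1. C4 is the carbonyl carbon of the ring, and it carries a second oxygen outside the ring as well as O7. C5 is a methylene carbon with two hydrogens, lying between C1 and C4. C1 is a stereocentre: besides O7 and C5, it bears a trifluoromethyl group and a dimethylamide group. On the right stand two separate molecules. One is `CN(C)C(=O)[C:1](C(F)(F)F)=[O:7]`, the carbonyl compound, in which C1 is the carbonyl carbon, flanked by the trifluoromethyl group and the dimethylamide group, and is a stereocentre no more. The other is `O=[C:4]=[CH2:5]`, the ketene, with C5 as its methylene end and C4 as its central carbon. New on the product side are two double bonds: C1-O7 rises to a double bond, and C5-C4 rises to a double bond.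

Each reaction energy is taken between the separate, relaxed molecules of the two sides; the comparison is of electronic energies in the gas phase; only the level of the energy changes: the geometries are those of B3LYP-D3(BJ)/def2-SVP. At B3LYP-D3(BJ)/def2-SVP this step's reaction energy is 37.2 kcal/mol; at B3LYP-D3(BJ)/def2-TZVP it is 28.9 kcal/mol; that is a shift of -8.3 kcal/mol. Over 167 counted steps of this class, the shift has its median at -5.9 kcal/mol; -7.3 kcal/mol to -5.4 kcal/mol holds eight of ten; this step, one of those counted, lies under that span. For a further step of this class, the estimate of the reaction energy at B3LYP-D3(BJ)/def2-TZVP is the value at B3LYP-D3(BJ)/def2-SVP less 5.9 kcal/mol; the margin is 1.4 kcal/mol (how far the span above reaches from its median); the margin tells how well the one level can stand in for the other in this class, not how accurate either is. This step by the rule: 37.2 kcal/mol less 5.9 kcal/mol comes to 31.3 kcal/mol, against 28.9 kcal/mol at B3LYP-D3(BJ)/def2-TZVP; the difference, 2.4 kcal/mol, is outside the margin. For steps of this kind the more reliable ωB97M-V/def2-TZVP puts the reaction energy about 7 kcal/mol higher than B3LYP-D3(BJ)/def2-TZVP does, which would make it about +36 kcal/mol for this step.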